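Which bonds change in `C[C:4](C)=[S+:3][O-:8].C1COC([C:2]#[CH:5])O1>>C[C:4]1(C)[S:3][O:8][C:2](C2OCCO2)=[CH:5]1`, and what barrier does this step carry?

The step drawn here, read from left to right, is a 1,3-dipolar cycloaddition of a sulfine (a thiocarbonyl oxide) to an alkyne.

Two methyl groups sit on C4 of the sulfine `C[C:4](C)=[S+:3][O-:8]`, and C4 is double-bonded to S3. S3 carries a formal positive charge and bears O8, which carries a formal negative charge. The alkyne `[CH:5]#[C:2]C1OCCO1` is terminal: C5 bears one hydrogen, and C2 bears a cyclic acetal, a saturated ring of five atoms in which one carbon stands between two oxygens and is bonded to C2. Two bonds form: C4-C5 joins the dimethyl-substituted carbon of the sulfine to the terminal carbon of the alkyne, and O8-C2 joins the oxygen to the acetal-bearing carbon. C4-S3 drops to a single bond, and C5-C2 drops to a double bond. The product `C[C:4]1(C)[CH:5]=[C:2](C2OCCO2)[O:8][S:3]1` has a new ring of five atoms, in the order C4, S3, O8, C2, C5, and it carries no formal charge; C4 is now a saturated carbon.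

On geometries from B3LYP-D3(BJ)/def2-SVP throughout: electronic energies in the gas phase, with barriers from the complex of the two partners. The barrier of this step: 22.0 kcal/mol at B3LYP-D3(BJ)/def2-SVP; 27.9 kcal/mol at ωB97M-V/def2-TZVP; the move, +5.9 kcal/mol. The class's own record, 50 steps computed alike: a median move of +6.8 kcal/mol, eight of ten from +5.6 kcal/mol to +7.6 kcal/mol: this step lies inside that span. Take the barrier at B3LYP-D3(BJ)/def2-SVP of a next step computed alike and add the median of its class; the barrier at ωB97M-V/def2-TZVP should lie within 1.2 kcal/mol of that: eight of ten or more of the counted steps lay inside. Left as it stands, this step's 22.0 kcal/mol at B3LYP-D3(BJ)/def2-SVP lies 5.9 kcal/mol from its barrier at ωB97M-V/def2-TZVP; once the median is added the distance is 0.9 kcal/mol (the sum: 28.8 kcal/mol): within the allowance. This step is itself among the 50 steps counted.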